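I start with what is drawn. `C[N+:9](=[CH2:8])[N-:3]C(=O)C(F)(F)F.C/[CH:7]=[CH:5]\CC#N>>C[N:9]1[CH2:8][C@H:5](CC#N)[C@H:7](C)[N:3]1C(=O)C(F)(F)F` On the left, N9 carries a positive formal charge and a methyl group, and it is double-bonded to C8. C8 is a methylene end, with two hydrogens and N9 as its only neighbours. N3 sits next to N9 and carries a negative formal charge. N3 also bears a carbonyl group, and the carbonyl carbon bears a trifluoromethyl group. Now the alkene. C7 bears a methyl group and one hydrogen. C5 bears one hydrogen and a methylene that leads to the cyano group. So the two alkene carbons differ, and I keep them apart.

The step drawn here, read from left to right, is a 1,3-dipolar cycloaddition of an azomethine imine to an alkene.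

I compare the two sides, atom by atom. C8-C5 forms. N3-C7 forms. C8-N9 drops to a single bond. C5-C7 drops to a single bond. N3 and N9 stay bonded to each other. The pairing is fixed by the labels: the methyl-bearing carbon C7 ends up on N3, and C5, with its cyano-bearing arm, ends up on C8. The product as drawn holds a five-membered ring and is free of formal charges. The carbonyl group and the cyano group are drawn alike on both sides. That settles the bookkeeping.

Now I need energies. Unless something else is named, an energy here is an electronic energy at B3LYP-D3(BJ)/def2-SVP in the gas phase and a barrier is counted from the complex of the two partners. The transition state computed for this step is the endo one; the exo one lies lower in energy. By bond order is meant the Wiberg bond order in the IAO basis, by charge the IAO charge.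

Where does the transition state lie? The transition state comes at 43% of the stretch of the path in which the bonds change.

Early or late? Early or late is judged here by the bond orders: on average the two forming bonds have come 34% of their way at the transition state (early under 40%, late over 60%), which makes it early; the place on the way, in per cent of the stretch, is a second measure.

How high does the climb go? The calculation gives a barrier that comes to 13.6 kcal/mol above the complex of the two partners, in electronic energy at B3LYP-D3(BJ)/def2-SVP in the gas phase. Beside it stands a barrier that comes to 19.0 kcal/mol above the complex of the two partners, in electronic energy at ωB97M-V/def2-TZVP//B3LYP-D3(BJ)/def2-SVP in the gas phase.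

The path has a single stage.

I look at C8-C5 and N3-C7 next. 50% into the stretch of the path in which the bonds change, the electronic energy at B3LYP-D3(BJ)/def2-SVP in the gas phase stands at 13.0 kcal/mol above the complex of the two partners; C8-C5 is 2.08 Å long (bond order 0.51), N3-C7 is 2.20 Å long (0.37).

I stay with the same two bonds, C8-C5 and N3-C7, and go to the far edge of the stretch. 100% into that stretch the energy stands at -22.5 kcal/mol; C8-C5 is 1.56 Å long (bond order 0.96), N3-C7 is 1.60 Å long (0.89).

From the point at 100% of that stretch the energy has 11.9 kcal/mol yet to fall to the minimum at the product end of the path. The step comes out with a -34.4 kcal/mol reaction energy between the minima at the two ends of the path, in electronic energy at B3LYP-D3(BJ)/def2-SVP in the gas phase.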